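On `FC(F)(F)[S@:3]([S:5][CH3:7])=[O:8]>>[CH2:7]=[S:5].FC(F)(F)[S:3][OH:8]`, you begin with the bonds: H7-O8 forms, while H7-C7 and S5-S3 break. The step drawn here, read from left to right, is a syn elimination of a thiosulfinate over five centres, giving a thiocarbonyl compound and a sulfenic acid. Where does the hydrogen go? H7 passes from C7 to O8. And what are you starting from? The reactant, `[CH3:7][S:5][S@:3](=[O:8])C(F)(F)F`, holds two sulfur atoms joined to each other. S3 is drawn as a stereocentre, and it carries the trifluoromethyl group, the doubly bonded O8 and S5. S5 has two partners, S3 and C7, and C7 is the carbon of a methyl group, with H7 as one of its three hydrogens. What comes out? C7-S5 rises to a double bond in `[CH2:7]=[S:5]`, the thiocarbonyl compound, with C7 as its methylene end. S3-O8 drops to a single bond in `[OH:8][S:3]C(F)(F)F`, the sulfenic acid. At the saddle point, H7, C7, S5, S3 and O8 form a ring of five atoms. Every barrier here is an electronic energy at B3LYP-D3(BJ)/def2-SVP; every barrier is taken from the reactant at its lowest located minimum; nothing was optimised in a solvent model: the gas-phase geometries are kept, and the energy in such a model is computed on them as they are. For this step a barrier of 17.9 kcal/mol in the gas phase stands beside one of 19.0 kcal/mol in a conductor-like polarizable continuum model of acetonitrile; the shift with the change of medium is +1.1 kcal/mol. Among the steps counted for the class, 89 in all, a median shift of +0.9 kcal/mol is found, and a span of +0.1 kcal/mol to +1.5 kcal/mol for eight of ten; this step belongs to those counted and lies within that span. Turning to a further step of this class, the estimate of the barrier in the conductor-like model of acetonitrile is the value in the gas phase plus 0.9 kcal/mol, in most cases within 0.8 kcal/mol, the farthest that the span runs from its median; that margin is on the change of medium alone; more than half of the median shift is margin here (0.8 kcal/mol of 0.9 kcal/mol): the direction carries to a further step, the size much less so. Worked through for this step, 17.9 kcal/mol plus 0.9 kcal/mol equals 18.8 kcal/mol; computed in the conductor-like model of acetonitrile, the barrier is 19.0 kcal/mol, and that leaves 0.2 kcal/mol, inside the margin; had nothing been added, 1.1 kcal/mol would lie between the two.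

How often such an estimate holds was counted on some computed cases of the class; for further cases it may hold less often.

Oxidised sulfur needs a larger basis than def2-SVP. On the same geometries the more reliable ωB97M-V/def2-TZVP gives this step a gas-phase barrier of 29.4 kcal/mol.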